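Let us write the step on the board and read off the groups around the reacting atoms: `C1CC[CH:6]=[N+:5]([O-:1])C1.C/[CH:4]=[CH:2]\C=O>>C[C@H:4]1[C@H:6]2CCCC[N:5]2[O:1][C@H:2]1C=O`. In the ring molecule on the left, C6 is doubly bonded to N5, carries one hydrogen, and has a methylene group of the ring as its other carbon neighbour. N5 carries the formal positive charge. O1 is bonded to N5 and carries the formal negative charge. The ring of that molecule has six members.

In the open-chain partner, C4 and C2 are joined by the double bond. C4 carries a methyl group and one hydrogen, and C2 carries a formyl group and one hydrogen.

The step drawn here, read from left to right, is a 1,3-dipolar cycloaddition of a nitrone to an alkene.

Reading across the arrow, two bonds form: C6-C4 and O1-C2. C6-N5 drops to a single bond, and C4-C2 drops to a single bond. On the right, O1, N5, C6, C4 and C2 make up one new ring, and that ring shares C6 and N5 with the old ring. The methyl group stays on C4 and the formyl group stays on C2. The path we follow here runs through the endo transition state, with the formyl group s-cis to the reacting C4-C2 double bond.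

We need two conventions on the board now. Unless the sentence names something else, read every energy as electronic energy at B3LYP-D3(BJ)/def2-SVP in the gas phase and every barrier as measured from the complex of the two partners. The bond orders are of Wiberg's kind, in the IAO basis.

From the reactant end of the path we watch two pairs of atoms, C6 with C4 and O1 with C2. 1% into the stretch of the path in which the bonds change, the electronic energy at B3LYP-D3(BJ)/def2-SVP in the gas phase stands at 8.0 kcal/mol above the complex of the two partners; C6-C4 is 2.72 Å long (bond order 0.07), O1-C2 is 2.60 Å long (0.05).

Now for the two new bonds. Do C6-C4 and O1-C2 change together, or one after the other? Along the path O1-C2 lags behind C6-C4. The path has a single stage. At which point of the stretch is each of them half changed? C6-C4 is half changed at 49% of the stretch of the path in which the bonds change, and O1-C2 is half changed at 69% of that stretch.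

Where on the way does the transition state lie? The transition state lies at 51% of that stretch. And how far have the bond changes come there? Judged by how far the bond changes have come at the transition state, 42% on average (under 40% early, over 60% late), the transition state is central; the per cent of the stretch says where it lies on the way, which is another measure.

At that saddle point we go back to the pairs C6 with C4 and O1 with C2. 51% into the stretch of the path in which the bonds change, the electronic energy at B3LYP-D3(BJ)/def2-SVP in the gas phase stands at 18.3 kcal/mol above the complex of the two partners; C6-C4 is 2.01 Å long (bond order 0.52), O1-C2 is 2.17 Å long (0.30). The climb comes out as an 18.3 kcal/mol barrier at B3LYP-D3(BJ)/def2-SVP in the gas phase, in electronic energy, above the complex of the two partners. Beside it on the board we write a 21.9 kcal/mol barrier at ωB97M-V/def2-TZVP//B3LYP-D3(BJ)/def2-SVP in the gas phase, in electronic energy, above the complex of the two partners.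

From the point at 51% of the stretch of the path in which the bonds change, the energy has 24.8 kcal/mol yet to fall to the minimum at the product end of the path. For the step as a whole, the calculation gives a -6.5 kcal/mol reaction energy at B3LYP-D3(BJ)/def2-SVP in the gas phase, in electronic energy, between the minima at the two ends of the path.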